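I am looking at `CC(C)(C)[C:7]#[N+:5][N-:9][C:8](C)=[C:1](C)[CH3:10]>>CC(C)(C)/[CH:7]=[N:5]/[N:9]=[C:8](/C)[C:1](C)=[CH2:10]`: which bonds have to be made and broken, and what does the computed barrier look like?

The bond to make is H10-C7, and the bond to break is H10-C10. As drawn, from left to right, this step is a [1,6] shift of hydrogen from a methyl group, cis to the dipole on the far carbon of the vinyl group, to the nitrile carbon of an N-vinyl nitrile imine, giving an azine. This shift is one of two rival steps of this nitrile imine, and this calculation does not show it to beat the other, ring closure to a 4H-pyrazole.

Let us read the reactant along its chain of six heavy atoms: C7, N5, N9, C8, C1, C10. C7 bears a tert-butyl group and has a triple bond to N5. N5 carries the formal positive charge and N9 the formal negative charge. N9 has a single bond to C8, which bears a methyl group and has a double bond to C1. C1 bears a methyl group of its own and also C10, the methyl carbon that holds H10.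

The product carries no formal charges. C7 holds the former H10 and the tert-butyl group, and N5-C7 is drawn as a double bond. C8-N9 rises to a double bond. C1-C8 drops to a single bond. C10-C1 rises to a double bond, and C10 is a methylene end.

Every barrier is taken from the reactant at its lowest located minimum; the level is B3LYP-D3(BJ)/def2-SVP throughout, and the kind of energy is electronic; every structure stays as optimised in the gas phase; a solvent model changes the energy alone. This step's barrier stands at 23.0 kcal/mol in the gas phase and at 22.4 kcal/mol in a conductor-like polarizable continuum model of acetonitrile: a change of -0.6 kcal/mol. Among the steps counted for the class, 99 in all, the median shift of the barrier is -0.7 kcal/mol; eight of ten lie between -1.1 kcal/mol and -0.3 kcal/mol; this step is one of the counted; it lies within that span. If a further step of this class is in question, to get the barrier in the conductor-like model of acetonitrile, take 0.7 kcal/mol off the one in the gas phase; the margin on that is 0.4 kcal/mol (so far does the span reach from its median); what the margin covers is the shift's spread among the counted steps, not a model's error; the margin of this class is larger than half of its median shift (0.4 kcal/mol against 0.7 kcal/mol): in eight of ten counted steps the barrier shifts the same way, by -1.1 kcal/mol at one end and -0.3 kcal/mol at the other, so the class gives the direction and not the size. Worked through for this step, 23.0 kcal/mol less 0.7 kcal/mol equals 22.3 kcal/mol; the barrier computed in the conductor-like model of acetonitrile is 22.4 kcal/mol; the gap, 0.1 kcal/mol, lies inside the margin; had nothing been taken off, 0.6 kcal/mol would lie between the two.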